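`C[C:5]([CH3:8])=[C:1](C)[C:2](C1CC1)=[O:4]>>C[C:5](=[CH2:8])/[C:1](C)=[C:2](/C1CC1)[OH:4]`

`C[C:5]([CH3:8])=[C:1](C)[C:2](c1c(F)c(F)c(F)c(F)c1F)=[O:4]>>C[C:5](=[CH2:8])/[C:1](C)=[C:2](/c1c(F)c(F)c(F)c(F)c1F)[OH:4]`

The two reactions shown share their class: either one, taken from left to right as drawn, is a [1,5] sigmatropic shift of hydrogen from a methyl group, cis to the carbonyl group, to the oxygen of an enone or enal, giving a dienol.

Same in both, so written once: the reacting atoms form the chain C8, C5, C1, C2, O4, and H8 starts on C8. Left-hand side of each reaction: an enone. C2-O4 is the carbonyl double bond, C5-C1 is a carbon-carbon double bond, C1-C2 is the single bond linking those two units, and C8 is a methyl carbon on C5 that carries H8. Right-hand side of each: a dienol. New there is the H8-O4 bond, which makes O4 a hydroxyl oxygen. Gone is the H8-C8 bond, which leaves C8 as a methylene end. C8-C5 and C1-C2 are double bonds on the right-hand side and single on the left. C5-C1 and C2-O4 are single bonds on the right-hand side and double on the left.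

The cyclopropyl member has a three-membered carbon ring as its varied group. The pentafluorophenyl member has a benzene ring with five fluorines. That group is the one change from member to member.

Where it sits: on C2 on each side, bonded through a ring carbon, so directly on an atom whose bonds change. On the left-hand side C2 is the carbonyl carbon; on the right-hand side it is the carbon bearing the hydroxyl oxygen O4. Counting along the chain from C2, C1 and O4 are its direct neighbours, then C5, then C8.

Two reaction energies within 1.0 kcal/mol of each other are too close to call; otherwise the more negative one is named as the lower; right-hand side less left-hand side, taken between the reactant and the product, each at its lowest located minimum: that is either member's reaction energy; the level B3LYP-D3(BJ)/def2-SVP and electronic energy are common to the four reaction energies; the structures of reactants and products were optimised once, in the gas phase, and both media use them.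

In the gas phase the reaction energy of the cyclopropyl member is 12.1 kcal/mol and that of the pentafluorophenyl member 9.1 kcal/mol; the pentafluorophenyl member's reaction energy is the lower of the two, by 3.0 kcal/mol.

For the reaction energy in a conductor-like polarizable continuum model of acetonitrile the calculation returns 13.2 kcal/mol for the cyclopropyl member and 9.7 kcal/mol for the pentafluorophenyl member; the two differ by 3.5 kcal/mol, with the pentafluorophenyl member the lower.

The pentafluorophenyl member's reaction energy less the cyclopropyl member's equals the energy of an exchange on paper, in which the pentafluorophenyl member's reaction runs forwards and the cyclopropyl member's backwards.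

As the medium changes, the cyclopropyl member's reaction energy shifts by +1.1 kcal/mol, the pentafluorophenyl member's by +0.6 kcal/mol; that takes the difference from -3.0 kcal/mol to -3.5 kcal/mol: a change of 0.5 kcal/mol.

In this class, where 148 pairs of 120 reactions are counted, a reaction energy shifts by 1.1 kcal/mol in the median, a difference by 0.3 kcal/mol (sizes only); eight in ten differences change by 0.7 kcal/mol at most; for the 89 pairs that can be ranked in the gas phase, the ranking in the conductor-like model of acetonitrile is the same in 85, reversed in none and too close to call in 4; the pairs counted for the class include this pair.

Looking ahead to the next pair of this class, the difference in the conductor-like model of acetonitrile can be put equal to the one in the gas phase, a rule that is off by 0.7 kcal/mol or less eight times out of ten; the ranking is kept in 85 of 89 ranked pairs; for a single reaction energy the median shift is 1.1 kcal/mol: at least twice a difference's 0.3 kcal/mol; the 0.7 kcal/mol reflects how the differences scatter, not how accurate the continuum model is.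

For this pair the rule is off by 0.5 kcal/mol, a miss within the 0.7 kcal/mol that covers eight pairs in ten; the ranking is the same both times: the pentafluorophenyl member lies lower in the gas phase and in the conductor-like model of acetonitrile.

How often such an estimate holds was counted on some computed cases of the class; for further cases it may hold less often.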